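Notes to self on what "the barrier" means for this cycloaddition. Start with the drawing: `C/[N+:7]([CH2-:1])=[CH:4]\C#N.CC(C)(C)[CH:9]=[CH2:8]>>CC(C)(C)[C@H:9]1[CH2:1][N:7](C)[C@H:4](C#N)[CH2:8]1`. The ylide `[CH2-:1]/[N+:7](C)=[CH:4]/C#N` has a methyl group on N7, an unsubstituted methylene end at C1 and a cyano group on C4. The alkene `[CH2:8]=[CH:9]C(C)(C)C` carries a tert-butyl group on C9, and C8 is a plain methylene end. C4-C8 forms and C1-C9 forms, so a five-membered ring with one nitrogen closes. The shape of the transition state is exo.

The forecaster reasoned that an alkene without any activating group should be a poor partner. It reasoned that the cyano group should make the ylide less reactive than a bare one, so the climb was expected to be noticeable for a pericyclic step. For the reaction energy the forecaster argued that trading a pi bond and a charge-separated ylide for two sigma bonds should release a lot of energy. It thought that giving up the conjugation with the cyano group would cost little against that.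

Convention before anything else: barriers are counted from the separated molecules; unless something else is named they are given in electronic energy, in the gas phase, at ωB97M-V/def2-TZVP//B3LYP-D3(BJ)/def2-SVP. In that convention the saddle point stands for a 3.9 kcal/mol barrier in electronic energy above the separated molecules at ωB97M-V/def2-TZVP//B3LYP-D3(BJ)/def2-SVP in the gas phase. On the height of the climb: the blind forecast of 15.0 kcal/mol for the barrier in electronic energy above the separated molecules at ωB97M-V/def2-TZVP//B3LYP-D3(BJ)/def2-SVP in the gas phase lies 11.1 kcal/mol over the calculated value. The whole step comes with a reaction energy in electronic energy between the separate, relaxed molecules of the two sides at ωB97M-V/def2-TZVP//B3LYP-D3(BJ)/def2-SVP in the gas phase that comes to -65.4 kcal/mol. The blind forecast of -45.0 kcal/mol for the reaction energy in electronic energy between the separate, relaxed molecules of the two sides at ωB97M-V/def2-TZVP//B3LYP-D3(BJ)/def2-SVP in the gas phase lies 20.4 kcal/mol over the calculated value.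

Now the kinds of energy. With the vibrations at their lowest level included I get a 5.5 kcal/mol barrier in electronic energy with zero-point energy above the separated molecules at ωB97M-V/def2-TZVP//B3LYP-D3(BJ)/def2-SVP in the gas phase. Next in line is a 4.9 kcal/mol barrier in enthalpy above the separated molecules at ωB97M-V/def2-TZVP//B3LYP-D3(BJ)/def2-SVP in the gas phase. The free energy gives an 18.4 kcal/mol barrier in free energy (harmonic, 1 atm) above the separated molecules at ωB97M-V/def2-TZVP//B3LYP-D3(BJ)/def2-SVP in the gas phase. Treating the low modes differently gives a 19.1 kcal/mol barrier in free energy (low modes after Grimme, 1 atm) above the separated molecules at ωB97M-V/def2-TZVP//B3LYP-D3(BJ)/def2-SVP in the gas phase. The standard state of a free energy for dissolved species is a fixed concentration of one mole per litre for every species, in place of a fixed gas pressure. Switching the standard state leaves a 17.2 kcal/mol barrier in free energy (low modes after Grimme, 1 M) above the separated molecules at ωB97M-V/def2-TZVP//B3LYP-D3(BJ)/def2-SVP in the gas phase.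

Last question: from where do I count? The two partners form a complex on the way in, and from there the same saddle point means a 9.3 kcal/mol barrier in electronic energy above the complex of the two partners at ωB97M-V/def2-TZVP//B3LYP-D3(BJ)/def2-SVP in the gas phase. For the free energy from that zero the calculation has an 11.8 kcal/mol barrier in free energy (low modes after Grimme, 1 M) above the complex of the two partners at ωB97M-V/def2-TZVP//B3LYP-D3(BJ)/def2-SVP in the gas phase.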